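The question is how high the barrier of the step `ClC=[C:5]=[O:9].CC(C)[C:4](C)=[C:8]=O>>CC(C)[C@:4]1(C)/[C:5](=C/Cl)[O:9][C:8]1=O` stands, and how its value depends on the starting point of the count and on the level of theory.

C4 carries a methyl group and an isopropyl group and is double-bonded to C8, the central carbon of the ketene `C[C:4](=[C:8]=O)C(C)C`. C5 is the central carbon of the ketene `[O:9]=[C:5]=CCl`: it is double-bonded to O9 on one side and, on the other, to a carbon that bears the chlorine. The bonds C4-C5 and C8-O9 form. As drawn, C4-C8 and C5-O9 each drop to a single bond. The product as drawn holds a four-membered ring with one oxygen in it. The chlorine-bearing carbon stands outside that ring, double-bonded to C5.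

As drawn, from left to right, this step is a [2+2] cycloaddition of two ketenes to a 4-alkylidene beta-lactone (the diketene type).

From these structures the forecaster reasoned that C4 would attack C5 and that O9 would swing onto C8. It expected the methyl and isopropyl groups and the chlorine to ease that attack. It expected the quaternary ring carbon at C4 and the exocyclic double bond to cost energy in return. For the reaction energy the forecaster reasoned that two cumulene pi bonds would give way to two sigma bonds, and mistakenly also counted one new carbon-carbon double bond, though that bond is already present in the chlorine-bearing ketene. That trade should release energy, but the forecaster expected the four-membered lactone to eat into the gain.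

The barrier comes next, and its count needs a convention. Energies are given in electronic energy at ωB97M-V/def2-TZVP//B3LYP-D3(BJ)/def2-SVP in the gas phase, unless something else is named, and a barrier is counted from the separated molecules. The calculation gives a barrier of 10.0 kcal/mol in electronic energy above the separated molecules at ωB97M-V/def2-TZVP//B3LYP-D3(BJ)/def2-SVP in the gas phase. The blind forecast of 24.0 kcal/mol for the barrier in electronic energy above the separated molecules at ωB97M-V/def2-TZVP//B3LYP-D3(BJ)/def2-SVP in the gas phase was 14.0 kcal/mol too high.

A second starting point gives the step a barrier of 13.8 kcal/mol in electronic energy above the complex of the two partners at ωB97M-V/def2-TZVP//B3LYP-D3(BJ)/def2-SVP in the gas phase. The distance between the two zeros can also be read at the level of the geometries. Counted from the complex of the two partners the barrier in electronic energy at B3LYP-D3(BJ)/def2-SVP in the gas phase is 6.1 kcal/mol higher than counted from the separated molecules. Keep basis-set superposition in mind: with a double-zeta basis, partners that sit close use each other's basis functions, so the complex and the saddle point both come out a few kcal/mol too low relative to the separated molecules.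

The level of theory is the other thing that varies here. With the saddle point and the minima on both sides kept as optimised at B3LYP-D3(BJ)/def2-SVP, the barrier in electronic energy above the separated molecules in the gas phase comes to 9.4 kcal/mol at B3LYP-D3(BJ)/def2-SVP, 14.6 kcal/mol at B3LYP/6-31G(d), 5.6 kcal/mol at PBE0-D3(BJ)/def2-SVP, 11.6 kcal/mol at ωB97X-D/def2-TZVP and 10.0 kcal/mol at ωB97M-V/def2-TZVP. Taken one at a time against the level of the geometries, the first comparison is this: going from B3LYP-D3(BJ)/def2-SVP to B3LYP/6-31G(d)//B3LYP-D3(BJ)/def2-SVP, in electronic energy in the gas phase, raises the barrier, counted from the separated molecules, by 5.2 kcal/mol. Likewise, going from B3LYP-D3(BJ)/def2-SVP to ωB97X-D/def2-TZVP//B3LYP-D3(BJ)/def2-SVP, in electronic energy in the gas phase, raises the barrier, counted from the separated molecules, by 2.2 kcal/mol. On the other side, going from B3LYP-D3(BJ)/def2-SVP to PBE0-D3(BJ)/def2-SVP//B3LYP-D3(BJ)/def2-SVP, in electronic energy in the gas phase, lowers the barrier, counted from the separated molecules, by 3.8 kcal/mol.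

The step ends in the product. The step has a reaction energy of -39.1 kcal/mol in electronic energy between the separate, relaxed molecules of the two sides at ωB97M-V/def2-TZVP//B3LYP-D3(BJ)/def2-SVP in the gas phase. Its path has a reaction energy of -34.7 kcal/mol in electronic energy between the minima at the two ends of the path at ωB97M-V/def2-TZVP//B3LYP-D3(BJ)/def2-SVP in the gas phase. That path also shows a reaction energy of -31.5 kcal/mol in electronic energy between the minima at the two ends of the path at B3LYP-D3(BJ)/def2-SVP in the gas phase. The blind forecast of -21.0 kcal/mol for the reaction energy in electronic energy between the separate, relaxed molecules of the two sides at ωB97M-V/def2-TZVP//B3LYP-D3(BJ)/def2-SVP in the gas phase was 18.1 kcal/mol too high.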